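The fluoro member: `C[C@H:1]1[CH:9]=[C:6](F)[CH2:4][O:5][C:3]1=O>>C/[CH:1]=[CH:9]\[C:6](F)=[CH2:4].O=[C:3]=[O:5]`. The trifluoromethyl member: `C[C@@H:1]1[CH:9]=[C:6](C(F)(F)F)[CH2:4][O:5][C:3]1=O>>C/[CH:1]=[CH:9]\[C:6](C(F)(F)F)=[CH2:4].O=[C:3]=[O:5]`.

The two reactions shown share their class: either one, taken from left to right as drawn, is a retro-hetero-Diels-Alder loss of carbon dioxide from a 3,6-dihydro-2-pyranone to a diene.

The single change between the two structures is the group on C6: a fluorine atom in the fluoro member, a trifluoromethyl group in the trifluoromethyl member. On the left-hand side of each reaction stands one molecule, a six-membered ring. Walking round it gives C1, C9, C6, C4, O5, C3 and back to C1, with a methyl group on C1 and a carbonyl oxygen on C3. The right-hand side has two molecules: an open-chain diene running from that methyl group through C1, C9 and C6 to the methylene end C4, and carbon dioxide, built from C3, O5 and the carbonyl oxygen. The bond changes are the same for both members. C1-C3 breaks and C4-O5 breaks, which opens the ring and leaves two separate molecules. C1-C9, C6-C4 and O5-C3 each rise to a double bond, and C9-C6 drops to a single bond. The varied group sits directly on an atom whose bonds change, on both sides. In the ring, C6 is bonded to C9 and to C4, the carbon where C4-O5 breaks. In the diene, C6 is an inner carbon, between C9 and the methylene end C4.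

Neither kind of energy has structures of its own: structures and harmonic frequencies are those of B3LYP-D3(BJ)/def2-SVP; a reaction energy is, for both members, the difference between the separate, relaxed molecules of the two sides, left-hand side subtracted from right-hand side; lower means further towards the negative; at 1.0 kcal/mol or less apart, two reaction energies are too close to call; only the kind of energy changes; level and medium stay B3LYP-D3(BJ)/def2-SVP and the gas phase; the conditions behind a free energy are an ideal gas at 1 atm for each molecule, and 298.15 K; where one molecule becomes two, vibration is traded for the free motion of a further molecule, and the entropy so gained puts the reaction energy in free energy below the electronic one.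

In electronic energy, -1.9 kcal/mol is computed as the reaction energy of the fluoro member, 3.4 kcal/mol as that of the trifluoromethyl member; the fluoro member's reaction energy is the lower of the two, by 5.3 kcal/mol.

In free energy the reaction energy of the fluoro member is -16.3 kcal/mol and that of the trifluoromethyl member -11.4 kcal/mol: the fluoro member is lower in reaction energy by 4.9 kcal/mol.

On paper, the trifluoromethyl member's reaction forwards and the fluoro member's backwards add up to an exchange, whose energy is the trifluoromethyl member's reaction energy less the fluoro member's.

As the kind of energy changes, the fluoro member's reaction energy shifts by -14.4 kcal/mol, the trifluoromethyl member's by -14.8 kcal/mol; the difference between the two changes by 0.4 kcal/mol, from +5.3 kcal/mol to +4.9 kcal/mol.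

Within the class (300 counted pairs from 247 reactions), this change of the kind of energy shifts a reaction energy by 14.4 kcal/mol and the difference within a pair by 0.5 kcal/mol, median sizes; in eight pairs out of ten the difference changes by at most 1.2 kcal/mol; a lower member is named in electronic energy in 215 pairs; in free energy that member stays lower in 176, gives way in 1, and the call is too close in 38; this pair is part of that count.

For a pair of the class that was not counted, estimate the difference in free energy by the one in electronic energy; eight times out of ten the two lie within 1.2 kcal/mol; in 176 of the 215 ranked pairs the lower member stays the same; for a single reaction energy the median shift is 14.4 kcal/mol, two times the difference's 0.5 kcal/mol or more; agreement between the two settings is counted; the accuracy of the harmonic treatment is a separate matter.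

For this pair the rule is off by 0.4 kcal/mol, a miss within the 1.2 kcal/mol that covers eight pairs in ten; in electronic energy as in free energy, the lower reaction energy belongs to the fluoro member.

How often such an estimate holds was counted on some computed cases of the class; for further cases it may hold less often.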